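`[C@H]1(CN/[N:4]=[CH:5]/[c:11]2[c:2](-[c:13]3[cH:7]ccc[c:8]3[F:3])[cH:12]c[s:9]2)C[C@@H](C(=O)O)CNC1`

A thiophene ring and a fluorine-bearing benzene ring are joined by the single bond C2-C13. C11 of the thiophene carries the hydrazone carbon C5, and from N4 the chain runs through a second nitrogen and a methylene group to a piperidine ring that also bears a carboxylic acid group. The motion is a turn about C2-C13, and the drawing labels the atoms that take part: `[C@H]1(CN/[N:4]=[CH:5]/[c:11]2[c:2](-[c:13]3[cH:7]ccc[c:8]3[F:3])[cH:12]c[s:9]2)C[C@@H](C(=O)O)CNC1`. No bond forms or breaks: this is a biaryl-type turn through the plane. Around C2-C13, C11 bears an alkene or imine carbon, C12 bears a hydrogen, C8 bears a fluorine and C7 bears a hydrogen. Going through the plane brings C11 past C7 and C12 past C8. The neural network potential OrbMol v2 gave the structures and energies.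

The forecaster began with the single substituted position beside the moving bond on each ring, C11 with its hydrazone carbon C5 on the thiophene and C8 with its fluorine on the benzene ring. In the flat form being crossed, these two substituents lay on opposite sides, and the forecaster judged this the milder of the two flat arrangements, as the fluorine kept away from the imine side. The contact of F3 with H12 seemed small and perhaps slightly attractive, fluorine being compact and H12 mildly acidic. The main cost was placed at H7 meeting the imine unit, most likely with H5 turned towards the aryl ring and N4 on the sulfur side. The wide exterior angles of the thiophene were taken to splay its substituents apart and ease both contacts, compared with a true biphenyl, while slight bending of the bonds and regained conjugation between the rings were counted on to repay part of the strain. The imine was thought to stay close to coplanar with the thiophene, with perhaps a slight twist to relieve the clash. With crowding beyond that of a simple fluorobiaryl but short of severe, the forecaster settled on a clearly twisted start and a modest barrier.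

The calculation followed the turn from one minimum to the next. The twist about C2-C13 reads 9° in the transition structure, against about 50° in the form it leaves and about 50° in the form it reaches. The forecast of 47° for the twist at the start was about 3° too narrow. The torsion C11-C2-C13-C8 is 169° at the saddle. C2-C13 passes from 1.48 Å in the form it leaves to 1.49 Å in the transition state and to 1.48 Å in the form it reaches. Where C11 passes C7, the nearest approach is H5···H7 at 1.95 Å, and where C12 passes C8, H12···F3 closes to 2.10 Å in the transition state. C5-C11 turns as well on the way.

Gas-phase electronic energy is meant, counted from the first minimum, where nothing else is named. The passage carries a barrier of 7.8 kcal/mol in electronic energy, alongside a free energy barrier of 8.7 kcal/mol at 298 K (low modes treated after Grimme). One initial conformer stands behind the barrier. The forecast of 3.8 kcal/mol for the barrier in electronic energy proved 4.0 kcal/mol too low. The potential imitates ωB97M-V with def2-TZVPD. End minus start comes to 0.0 kcal/mol in electronic energy, and the two count as level, and in free energy at 298 K the end lies at 0.0 kcal/mol against the start. Only this passage was computed, not the one that brings C11 past C8.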